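Look at the groups around the reacting atoms in `C/[N:9]=[C:6](/[N:5]=[N+:3]=[N-:8])c1ccc(OC(=O)OC)cc1`. C6 carries three things: a benzene ring, a double bond to N9, and an azide chain attached through N5. N9 carries a methyl group as its one substituent. The azide chain runs N5, N3, N8, with a formal plus charge on N3 and a formal minus charge on the end atom, N8. Across the benzene ring, in the para position, sits a methyl carbonate: a ring oxygen link, then a carbonyl carbon, then a methoxy group. None of its atoms carries a label, and none of its bonds appears among those that change.

With the labels in hand, the atoms to watch make an open chain of five: N9, C6, N5, N3, N8. N9 stands at one end of that chain and N8 at the other. N9-N8 forms, and this new bond closes the chain into a ring. In the same step, C6-N5 gains double-bond character, and N9-C6 and N5-N3 each drop to a single bond. Nothing leaves and nothing comes in, so the product `COC(=O)Oc1ccc(-c2nnnn2C)cc1` is an isomer of the starting azide.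

The ring of the product has five atoms, four of them nitrogen and one of them carbon. Going round it, the order is C6, N9, N8, N3, N5 and back to C6. The methyl group stays on N9, now a ring nitrogen. The benzene ring stays on C6, now the one ring carbon, right beside the methylated nitrogen. The methyl carbonate stays in the para position of the benzene ring, as drawn in the reactant. The product as drawn carries no formal charges.

As drawn, this reaction is an azide-tetrazole ring closure; a card of that class is counted over 32 such reactions that we have computed ourselves, each with a path that joins its two ends; all of them start from an N-methylbenzimidoyl azide with a group in the para position. A barrier counts from the minimum at the reactant end of the path; all energies are electronic, at ωB97M-V/def2-TZVP//B3LYP-D3(BJ)/def2-SVP in the gas phase. Eight of ten barriers of the card lie between 13.7 kcal/mol and 13.9 kcal/mol; the median is 13.8 kcal/mol. Tried on its own members, each left out in turn, the median of the others misses the calculated barrier by 0.1 kcal/mol on the mean; 100% of these estimates lie within two kcal/mol. The card's estimate for this reaction, made without it, comes to 13.8 kcal/mol. Computed for this reaction itself, the barrier is 13.9 kcal/mol. Against the card's middle eight tenths this barrier lies at the span's upper edge. The estimate is 0.1 kcal/mol too low; this miss is about as large as the card's mean error, 0.1 kcal/mol. At the saddle point, N9-N8 measures 2.19 Å to 2.20 Å in eight of ten of the card's reactions, 2.20 Å by the card's estimate and 2.20 Å in the calculation. As judged by how far its bonds have changed, the saddle point is early.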